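`CO[C:2]([O:7][CH2:8][C:5](C1CCCC1)=[CH2:1])=[S:3]>>CO[C:2](=[O:7])[S:3][CH2:1][C:5](C1CCCC1)=[CH2:8]`

`CO[C:2]([O:7][CH2:8][C:5](c1ccccc1)=[CH2:1])=[S:3]>>CO[C:2](=[O:7])[S:3][CH2:1][C:5](c1ccccc1)=[CH2:8]`

As drawn, from left to right, either reaction is a [3,3] rearrangement of an O-allylic thiono compound to the S-allylic thiolo compound, drawn as one step.

Both reactions share the same reacting chain. In each starting molecule, the carbon C2 carries a methoxy group, a double-bonded sulfur S3 and a single-bonded oxygen O7. O7 is bonded to the methylene carbon C8, C8 is bonded to C5, and C5 is double-bonded to the terminal methylene carbon C1. The six atoms S3, C2, O7, C8, C5 and C1 make up the ring of the rearrangement. In the cyclopentyl member and the phenyl member alike, the new bond S3-C1 forms and O7-C8 breaks. As drawn, C2-O7 rises to a double bond and S3-C2 drops to a single bond; C8-C5 rises to a double bond and C5-C1 drops to a single bond. The one group that is changed stands on C5: a saturated ring of five carbons in the cyclopentyl member, a benzene ring of six carbons in the phenyl member. C5 itself neither gains nor loses a neighbour, and it is bonded to both C1, which gains the bond to sulfur, and C8, which loses the bond to oxygen. In each product, C2 carries the methoxy group, the carbonyl oxygen O7 and S3, and S3 is linked through C1 to C5.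

For either member a barrier is the height above the reactant at its lowest located minimum; no lower barrier is named where the two lie within 1.0 kcal/mol; all barriers here are electronic energies from one level, B3LYP-D3(BJ)/def2-SVP; no structure is optimised anew in the solvent model: the geometries are the gas-phase ones. For the cyclopentyl member the barrier in the gas phase is 25.9 kcal/mol, for the phenyl member it is 23.7 kcal/mol: the two lie 2.2 kcal/mol apart, and the phenyl member has the lower barrier. The barriers in a conductor-like polarizable continuum model of acetonitrile are 23.6 kcal/mol for the cyclopentyl member and 23.1 kcal/mol for the phenyl member; at 0.5 kcal/mol apart the two are too close to call. The barriers move by -2.3 kcal/mol for the cyclopentyl member and by -0.6 kcal/mol for the phenyl member between the gas phase and the conductor-like model of acetonitrile; the gap, the phenyl member's barrier less the cyclopentyl member's, goes from -2.2 kcal/mol to -0.5 kcal/mol: a move of 1.7 kcal/mol. Among 155 counted pairs that 135 reactions of the class form, a barrier's move has a median size of 1.6 kcal/mol, a gap's move one of 0.5 kcal/mol, and eight of ten gaps move by no more than 1.3 kcal/mol; of the 83 pairs whose gap is called in the gas phase, the order in the conductor-like model of acetonitrile is the same in 57, the reverse in none and too close to call in 26; this pair is among those counted. As for a further pair of this class, the gap in the conductor-like model of acetonitrile is estimated as the gap in the gas phase, plus or minus 1.3 kcal/mol in eight cases of ten; a barrier by itself moves by 1.6 kcal/mol in the median, at least twice as far as a gap (0.5 kcal/mol); none of these numbers says how accurate the continuum model is. This pair's own move of the gap, 1.7 kcal/mol, lies beyond the 1.3 kcal/mol that covers eight cases of ten; and the order that is called in the gas phase cannot be called in the conductor-like model of acetonitrile.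

How often such an estimate holds was counted on some computed cases of the class; for further cases it may hold less often.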